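`O=[C:4]=[CH:2]Br.O=[N+]([O-])c1cccc([CH:5]=[O:6])c1`

Two new bonds have to be made. C2-C5 forms between the ketene carbon that carries the bromine and the aldehyde carbon, and C4-O6 forms between the carbonyl carbon of the ketene and the aldehyde oxygen. In exchange, C2-C4 drops to a single bond and C5-O6 drops to a single bond. The bromine stays on C2 and the nitro-bearing ring stays on C5.

The partners are `O=[C:4]=[CH:2]Br`, a bromoketene, and `O=[N+]([O-])c1cccc([CH:5]=[O:6])c1`, an aromatic aldehyde with a nitro group meta to the aldehyde carbon. The whole step is `O=[C:4]=[CH:2]Br.O=[N+]([O-])c1cccc([CH:5]=[O:6])c1>>O=[N+]([O-])c1cccc([C@@H:5]2[C@H:2](Br)[C:4](=O)[O:6]2)c1`. The new bonds close a ring through C2, C4, O6 and C5. The product is a four-membered lactone with a bromine on one ring carbon and the nitrophenyl ring on the next.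

A chemist planning this ring closure has one thing to sort out at once. Those two substituted ring carbons are both stereocentres, so the same bonds can give two products. One is the cis lactone, `O=[C:4]1[O:6][C@H:5](c2cccc([N+](=O)[O-])c2)[C@@H:2]1Br`; the other is the trans lactone, `O=[C:4]1[O:6][C@@H:5](c2cccc([N+](=O)[O-])c2)[C@@H:2]1Br`. Bond for bond the two paths are identical, and they go by these two names. The drawings differ in the arrangement of bromine and ring across C2 and C5.

The questions for anyone who wants one isomer are plain. What does each transition state look like? How high is the barrier on each path? Which isomer does the lower barrier belong to, and what differs between the two transition states?

Start with the cis lactone path. The optimised structure of its transition state has lengths of 2.43 Å for C2-C5 and 1.72 Å for C4-O6 at the transition state of the cis lactone path. Those are the two bonds the ring is built from. How far have they come? Bond orders are Wiberg bond orders in the IAO basis, at B3LYP-D3(BJ)/def2-SVP. On average the two forming bonds stand at 35% of their change in bond order at the transition state of the cis lactone path. How evenly do the two share that progress? The calculation puts it at a synchronicity of 0.67 at the transition state of the cis lactone path.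

Now the trans lactone path, with the same partners and the same two new bonds. Its transition state has lengths of 2.54 Å for C2-C5 and 1.64 Å for C4-O6 at the transition state of the trans lactone path. On average the two forming bonds stand at 38% of their change in bond order, and the measure of evenness comes out as a synchronicity of 0.59 at the transition state of the trans lactone path.

Now for the heights. The level is ωB97M-V/def2-TZVP//B3LYP-D3(BJ)/def2-SVP in the gas phase and the energies are given in electronic energy, unless something else is named; a barrier is counted from the separated molecules. Both paths start from the same pair of molecules. Going from the cis lactone path to the trans lactone path lowers the barrier in electronic energy above the separated molecules at ωB97M-V/def2-TZVP//B3LYP-D3(BJ)/def2-SVP in the gas phase by 1.6 kcal/mol, from 20.3 kcal/mol to 18.7 kcal/mol. On the stereochemical question, the trans lactone path is favoured over the cis lactone path, of the paths computed. Beside those figures stands a second pair: the barrier in electronic energy above the separated molecules at B3LYP-D3(BJ)/def2-SVP in the gas phase on the trans lactone path, 12.1 kcal/mol, is lower than that on the cis lactone path, 14.5 kcal/mol.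

What about the products themselves? The reaction energy in electronic energy between the separate, relaxed molecules of the two sides at ωB97M-V/def2-TZVP//B3LYP-D3(BJ)/def2-SVP in the gas phase on the cis lactone path, -33.2 kcal/mol, and that on the trans lactone path, -33.2 kcal/mol, are about the same.

That leaves the transition states, one question at a time. How does the C2-C5 distance compare between the two? C2-C5 at the transition state of the cis lactone path, 2.43 Å, is shorter than that bond at the transition state of the trans lactone path, 2.54 Å. And the C4-O6 distance? C4-O6 at the transition state of the trans lactone path, 1.64 Å, is shorter than that bond at the transition state of the cis lactone path, 1.72 Å. Within the trans lactone path, which of the two new bonds has got further? C4-O6 is further along than C2-C5 at the transition state of the trans lactone path. How do the two paths compare in overall progress? The mean share of their change in bond order that the two forming bonds have made at the transition state of the cis lactone path, 35%, and that at the transition state of the trans lactone path, 38%, are about the same. And in evenness? The synchronicity at the transition state of the cis lactone path, 0.67, is larger than that at the transition state of the trans lactone path, 0.59. Where do the transition states sit between starting materials and product? The transition state is early in both paths.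

Does the C2-C5 distance go along with the barrier in this pair? In this pair the lower barrier in electronic energy above the separated molecules at ωB97M-V/def2-TZVP//B3LYP-D3(BJ)/def2-SVP in the gas phase goes with the longer C2-C5 distance at the transition state.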